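What do the structures as drawn tell before any energy is asked for? The reactant `C/[CH:9]=[CH:3]/[CH2:4][O:5]/[CH:8]=[CH:1]\C(N)=O` is an ether. O5 joins the methylene carbon C4 to the alkene carbon C8. On one side of the oxygen, C4 is bonded to C3, and C3 is doubly bonded to C9, which bears a methyl group. On the other side, C8 is doubly bonded to C1, which bears a primary amide group. The product `C[C@H:9]([CH:3]=[CH2:4])[C@@H:1](C(N)=O)[CH:8]=[O:5]` has an aldehyde at C8, a terminal alkene at C3 and C4, and two neighbouring stereocentres, C9 and C1.

Which bonds must change to get from one to the other? C1-C9 forms, and O5-C4 breaks. C8-O5 rises to a double bond, and so does C4-C3. C1-C8 drops to a single bond, and C3-C9 drops to a single bond as well. At the saddle point the reacting atoms form a ring of six atoms, in a chair shape. The geometries of the saddle point and of the minima on both sides were optimised at B3LYP-D3(BJ)/def2-SVP; every other level is a single point on them.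

How high is the barrier, and how much does the answer depend on the level that is asked? A convention has to be fixed before any energy appears: unless something else is named, an energy here is an electronic energy at B3LYP-D3(BJ)/def2-SVP in the gas phase, and a barrier is counted from the reactant at its lowest located minimum.

What happens when the same basis set is kept and the other form of this level is taken? Here, in electronic energy in the gas phase, the change from B3LYP-D3(BJ)/def2-SVP to B3LYP/def2-SVP//B3LYP-D3(BJ)/def2-SVP raises the barrier, counted from the reactant at its lowest located minimum, by 6.1 kcal/mol. And with the other basis set? In that case, in electronic energy in the gas phase, the change from B3LYP-D3(BJ)/def2-SVP to B3LYP-D3(BJ)/def2-TZVP//B3LYP-D3(BJ)/def2-SVP moves the barrier, counted from the reactant at its lowest located minimum, by 0.7 kcal/mol, which counts as about the same. What of the remaining two levels? For one of them, in electronic energy in the gas phase, the change from B3LYP-D3(BJ)/def2-SVP to M06-2X/def2-TZVP//B3LYP-D3(BJ)/def2-SVP raises the barrier, counted from the reactant at its lowest located minimum, by 7.0 kcal/mol. For the other, in electronic energy in the gas phase, the change from B3LYP-D3(BJ)/def2-SVP to PBE0-D3(BJ)/def2-TZVP//B3LYP-D3(BJ)/def2-SVP raises the barrier, counted from the reactant at its lowest located minimum, by 3.1 kcal/mol.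

With the shifts told, which numbers stand behind them? The starting value is a barrier of 20.8 kcal/mol in electronic energy above the reactant at its lowest located minimum at B3LYP-D3(BJ)/def2-SVP in the gas phase. Beside it the calculation places a barrier of 26.9 kcal/mol in electronic energy above the reactant at its lowest located minimum at B3LYP/def2-SVP//B3LYP-D3(BJ)/def2-SVP in the gas phase. Next comes a barrier of 20.1 kcal/mol in electronic energy above the reactant at its lowest located minimum at B3LYP-D3(BJ)/def2-TZVP//B3LYP-D3(BJ)/def2-SVP in the gas phase. The fourth entry is a barrier of 27.8 kcal/mol in electronic energy above the reactant at its lowest located minimum at M06-2X/def2-TZVP//B3LYP-D3(BJ)/def2-SVP in the gas phase. The series closes with a barrier of 23.9 kcal/mol in electronic energy above the reactant at its lowest located minimum at PBE0-D3(BJ)/def2-TZVP//B3LYP-D3(BJ)/def2-SVP in the gas phase.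

And where does the product lie relative to the reactant? The geometry's own level yields a -13.3 kcal/mol reaction energy in electronic energy between the separate, relaxed molecules of the two sides at B3LYP-D3(BJ)/def2-SVP in the gas phase. The single points bring a -9.2 kcal/mol reaction energy in electronic energy between the separate, relaxed molecules of the two sides at B3LYP/def2-SVP//B3LYP-D3(BJ)/def2-SVP in the gas phase. Then there is a -12.2 kcal/mol reaction energy in electronic energy between the separate, relaxed molecules of the two sides at B3LYP-D3(BJ)/def2-TZVP//B3LYP-D3(BJ)/def2-SVP in the gas phase. After that stands a -12.0 kcal/mol reaction energy in electronic energy between the separate, relaxed molecules of the two sides at M06-2X/def2-TZVP//B3LYP-D3(BJ)/def2-SVP in the gas phase. The remaining value is a -12.9 kcal/mol reaction energy in electronic energy between the separate, relaxed molecules of the two sides at PBE0-D3(BJ)/def2-TZVP//B3LYP-D3(BJ)/def2-SVP in the gas phase.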